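A: Here is the trifluoromethyl reaction as drawn: `CC[C:9](=O)[O:3]/[C:8](C)=[N:1]/C(F)(F)F>>CC[C:9](=O)[N:1](C(F)(F)F)[C:8](C)=[O:3]`. The propionyl carbon C9 sits on O3, O3 sits on C8, and C8 carries a methyl group and a double bond to N1. On N1 stands the trifluoromethyl group. The dimethoxymethyl member starts from `CC[C:9](=O)[O:3]/[C:8](C)=[N:1]/C(OC)OC`, with the dimethoxymethyl group on N1 and every other atom drawn alike.

B: Which atoms take part in the change of bonds?

A: The propionyl group moves from O3 to N1: N1-C9 forms and O3-C9 breaks in the same step. C8-O3 rises to a double bond and C8-N1 drops to a single bond.

B: So the varied group stands on an atom that gains a bond. From the structures alone, what would one look for?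

A: The forecaster reasoned that N1 would act as the nucleophile, and that the barrier difference should follow its substituent almost directly. It expected the trifluoromethyl group to pull density out of the nitrogen lone pair and leave a much poorer donor toward C9. The dimethoxymethyl group was thought to withdraw far more mildly. The forecaster concluded that the dimethoxymethyl member would have the lower barrier by a clear margin. What follows is electronic energy at ωB97M-V/def2-TZVP on geometries from B3LYP-D3(BJ)/def2-SVP in the gas phase, with each barrier counted from the reactant at its lowest located minimum, wherever nothing else is named. The blind forecast that the dimethoxymethyl member would have the lower barrier holds: the barrier in electronic energy above the reactant at its lowest located minimum at ωB97M-V/def2-TZVP//B3LYP-D3(BJ)/def2-SVP in the gas phase for the trifluoromethyl member, 19.1 kcal/mol, is higher than that for the dimethoxymethyl member, 16.6 kcal/mol. On the size of the gap, the blind forecast of 5.0 kcal/mol for the gap by which the dimethoxymethyl member would lie below the other, both barriers taken in electronic energy above the reactant at its lowest located minimum at ωB97M-V/def2-TZVP//B3LYP-D3(BJ)/def2-SVP in the gas phase, came out 2.5 kcal/mol too large.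

B: Put the pair as one figure, and then with the energies of the geometry optimisation.

A: Across the pair, the barrier in electronic energy above the reactant at its lowest located minimum at ωB97M-V/def2-TZVP//B3LYP-D3(BJ)/def2-SVP in the gas phase of the trifluoromethyl member lies 2.5 kcal/mol above that of the dimethoxymethyl member. For the optimisation energies, the barrier in electronic energy above the reactant at its lowest located minimum at B3LYP-D3(BJ)/def2-SVP in the gas phase for the dimethoxymethyl member, 14.3 kcal/mol, is lower than that for the trifluoromethyl member, 16.4 kcal/mol.

B: Now the transition states. The change stands on N1, and the forming bond is N1-C9. What do the two saddle points show?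

A: The bond orders are of Wiberg's kind, in the IAO basis and the charges are IAO charges, at B3LYP-D3(BJ)/def2-SVP. The optimised structures show N1-C9 at 1.93 Å and O3-C9 at 1.87 Å at the transition state of the trifluoromethyl member, and N1-C9 at 1.92 Å and O3-C9 at 1.78 Å at the transition state of the dimethoxymethyl member. The two members are about the same in the N1-C9 distance, the charge on O3 and the charge on C9, all at the transition state.

B: That leaves the bond that breaks. How long is O3-C9 in each?

A: In the optimised structures, O3-C9 at the transition state of the dimethoxymethyl member, 1.78 Å, is shorter than that bond at the transition state of the trifluoromethyl member, 1.87 Å.

B: And the charge on N1, the atom that carries the change?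

A: Here the charge on N1 at the transition state of the trifluoromethyl member, -0.38 e, is more negative than that at the transition state of the dimethoxymethyl member, -0.33 e.

B: Where do the saddle points sit along the path?

A: The transition state is central in both members.

B: Where does the step end?

A: In the calculation, the reaction energy in electronic energy between the reactant and the product, each at its lowest located minimum at ωB97M-V/def2-TZVP//B3LYP-D3(BJ)/def2-SVP in the gas phase for the dimethoxymethyl member, -14.4 kcal/mol, is lower than that for the trifluoromethyl member, -3.7 kcal/mol.

B: Does the O3-C9 distance at the transition state go along with the barrier in this pair?

A: In this pair the lower barrier in electronic energy above the reactant at its lowest located minimum at ωB97M-V/def2-TZVP//B3LYP-D3(BJ)/def2-SVP in the gas phase goes with the shorter O3-C9 distance at the transition state.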